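`CC(=O)C[S:6]C.Fc1ccc([CH2:9][Br:3])cc1`

As drawn, S6 is a sulfide sulfur with two carbon neighbours: a methyl group and a methylene that leads on to a ketone carbonyl. C9 is a methylene carbon that bears Br3 and a benzene ring with a fluorine para to it. The step reads `CC(=O)C[S:6]C.Fc1ccc([CH2:9][Br:3])cc1>>CC(=O)C[S@+:6](C)[CH2:9]c1ccc(F)cc1.[Br-:3]`. S6-C9 forms and C9-Br3 breaks, which leaves a formal positive charge on S6 and a bromide anion. As drawn, from left to right, this step is a bimolecular alkylation of a sulfide by an alkyl halide to a sulfonium salt.

The forecaster reasoned that the lone pair on S6 would attack C9 from the side opposite Br3. The forecaster reasoned that both bond changes would be coupled through a single transition state with no intermediate. The forecaster thought the aryl ring on C9 would lower the barrier. The forecaster argued that the ketone would reduce the nucleophilicity of S6 somewhat. The forecaster concluded that the barrier should be typical of a neutral sulfur nucleophile attacking a benzylic bromide. The forecaster expected C9-Br3 to be stretched appreciably with S6-C9 still long because the benzylic system would tolerate partial positive charge. Bromide loss should therefore run slightly ahead of bond formation to sulfur. The forecaster concluded that the transition state would be central.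

The path can now be followed from its reactant end. Barriers are counted from the complex of the two partners; unless something else is named they are given in electronic energy, in a conductor-like polarizable continuum model of acetonitrile, at B3LYP-D3(BJ)/ma-def2-SVP (with p functions on hydrogen); the geometries were optimised in that medium too. Bond orders are Wiberg bond orders in the IAO basis and charges are IAO charges.

The two bonds to read are S6-C9 and C9-Br3: 23% into the stretch of the path in which the bonds change, the electronic energy at B3LYP-D3(BJ)/ma-def2-SVP (with p functions on hydrogen) in a conductor-like polarizable continuum model of acetonitrile stands at 7.6 kcal/mol above the complex of the two partners; S6-C9 is 2.95 Å long (bond order 0.09), C9-Br3 is 2.38 Å long (0.64).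

Where does the transition state lie? The transition state comes at 53% of the stretch of the path in which the bonds change. The blind forecast that the transition state would be central holds: the two forming and breaking bonds have made 51% of their change in bond order at the transition state, on average: by that measure (under 40% early, over 60% late) it is central; where it lies on the way, in per cent of the stretch, is another measure.

How high does the transition state stand? The step has a barrier of 18.7 kcal/mol in electronic energy above the complex of the two partners at ωB97M-V/def2-TZVP//B3LYP-D3(BJ)/ma-def2-SVP (with p functions on hydrogen) in a conductor-like polarizable continuum model of acetonitrile. Along the path itself it has a barrier of 10.8 kcal/mol in electronic energy above the complex of the two partners at B3LYP-D3(BJ)/ma-def2-SVP (with p functions on hydrogen) in a conductor-like polarizable continuum model of acetonitrile. The blind forecast of 22.0 kcal/mol for the barrier in electronic energy above the complex of the two partners at B3LYP-D3(BJ)/ma-def2-SVP (with p functions on hydrogen) in a conductor-like polarizable continuum model of acetonitrile came out 11.2 kcal/mol too high.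

Do the two bonds change together or one after the other? The blind forecast that C9-Br3 would change before S6-C9 along the path holds: along the path S6-C9 lags behind C9-Br3. In numbers, C9-Br3 is half changed at 38% of the stretch of the path in which the bonds change, and S6-C9 is half changed at 67% of that stretch.

On the profile as a whole, the blind forecast that the path would run in one stage holds: the path has a single stage.

Past the saddle point, the bonds to read are again S6-C9 and C9-Br3: 99% into the stretch of the path in which the bonds change, the electronic energy at B3LYP-D3(BJ)/ma-def2-SVP (with p functions on hydrogen) in a conductor-like polarizable continuum model of acetonitrile stands at 2.5 kcal/mol above the complex of the two partners; S6-C9 is 2.00 Å long (bond order 0.82), C9-Br3 is 3.22 Å long (0.03).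

At 99% of that stretch the path is not yet at its end: the energy there lies 6.9 kcal/mol above the minimum at the product end of the path. The calculation gives a reaction energy in electronic energy between the minima at the two ends of the path at B3LYP-D3(BJ)/ma-def2-SVP (with p functions on hydrogen) in a conductor-like polarizable continuum model of acetonitrile that comes to -4.4 kcal/mol.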